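Which groups sit on the reacting atoms of `[F:1][C:5][F:2].CC(C)(c1c(F)c(F)c(F)c(F)c1F)[C:7]#[CH:4]>>CC(C)(c1c(F)c(F)c(F)c(F)c1F)[C:7]1=[CH:4][C@:5]1([F:1])[F:2]`? C4 carries one hydrogen. C7 carries a quaternary carbon, which bears two methyl groups and a pentafluorophenyl ring. C5 is the carbene carbon and carries F1 and F2. C5-C4 and C5-C7 are the new bonds, and C4-C7 is drawn triple on the left and double on the right.

The step drawn here, read from left to right, is an addition of a singlet carbene to an alkyne (a cyclopropene forms).

What should the structures lead one to expect? The forecaster reasoned that lone pairs on the two fluorines would stabilise the carbene and make it a poor electrophile. It expected a clearly nonzero barrier for that reason. The group on C7 should raise the barrier somewhat by hindering the approach. The forecaster judged the pentafluorophenyl ring to add a small further increase. The forecaster reasoned that two new sigma bonds would outweigh the cost of the ring and the stabilisation lost by the carbene. It expected the reaction to be exothermic.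

How high is the barrier? Barriers are counted from the separated molecules; unless something else is named they are given in electronic energy, in the gas phase, at ωB97M-V/def2-TZVP//B3LYP-D3(BJ)/def2-SVP. The calculation gives a 10.2 kcal/mol barrier in electronic energy above the separated molecules at ωB97M-V/def2-TZVP//B3LYP-D3(BJ)/def2-SVP in the gas phase. The blind forecast of 13.0 kcal/mol for the barrier in electronic energy above the separated molecules at ωB97M-V/def2-TZVP//B3LYP-D3(BJ)/def2-SVP in the gas phase was 2.8 kcal/mol too high.

What does the kind of energy do to that number? Zero-point energy is the vibrational energy that a molecule keeps even at absolute zero. That correction yields a 10.8 kcal/mol barrier in electronic energy with zero-point energy above the separated molecules at ωB97M-V/def2-TZVP//B3LYP-D3(BJ)/def2-SVP in the gas phase. Enthalpy gives a 10.5 kcal/mol barrier in enthalpy above the separated molecules at ωB97M-V/def2-TZVP//B3LYP-D3(BJ)/def2-SVP in the gas phase. Free energy brings a 22.1 kcal/mol barrier in free energy (harmonic, 1 atm) above the separated molecules at ωB97M-V/def2-TZVP//B3LYP-D3(BJ)/def2-SVP in the gas phase. The treatment of the low modes gives a 23.1 kcal/mol barrier in free energy (low modes after Grimme, 1 atm) above the separated molecules at ωB97M-V/def2-TZVP//B3LYP-D3(BJ)/def2-SVP in the gas phase. The other standard state gives a 20.2 kcal/mol barrier in free energy (harmonic, 1 M) above the separated molecules at ωB97M-V/def2-TZVP//B3LYP-D3(BJ)/def2-SVP in the gas phase. With both changes in place, the figure is a 21.2 kcal/mol barrier in free energy (low modes after Grimme, 1 M) above the separated molecules at ωB97M-V/def2-TZVP//B3LYP-D3(BJ)/def2-SVP in the gas phase.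

What happens at other levels on the same geometries? With the saddle point and the minima on both sides kept as optimised at B3LYP-D3(BJ)/def2-SVP, the barrier in electronic energy above the separated molecules in the gas phase comes to 3.1 kcal/mol at B3LYP-D3(BJ)/def2-SVP, 7.2 kcal/mol at B3LYP/6-31G(d), 6.8 kcal/mol at ωB97X-D/def2-SVP and 10.2 kcal/mol at ωB97M-V/def2-TZVP. Two shifts belong beside this. In electronic energy in the gas phase, the change from B3LYP-D3(BJ)/def2-SVP to B3LYP/6-31G(d)//B3LYP-D3(BJ)/def2-SVP raises the barrier, counted from the separated molecules, by 4.1 kcal/mol. In electronic energy in the gas phase, the change from B3LYP-D3(BJ)/def2-SVP to ωB97X-D/def2-SVP//B3LYP-D3(BJ)/def2-SVP raises the barrier, counted from the separated molecules, by 3.7 kcal/mol.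

What does a continuum medium do? Two of the four models describe one solvent: going from the gas phase to a conductor-like polarizable continuum model of acetonitrile at B3LYP-D3(BJ)/def2-SVP, in electronic energy, raises the barrier, counted from the separated molecules, by 1.4 kcal/mol, and going from the gas phase to the SMD (solvation model based on density) continuum model of acetonitrile at B3LYP-D3(BJ)/def2-SVP, in electronic energy, moves the barrier, counted from the separated molecules, by 0.5 kcal/mol, which counts as about the same. The other two describe a second solvent: going from the gas phase to a conductor-like polarizable continuum model of toluene at B3LYP-D3(BJ)/def2-SVP, in electronic energy, moves the barrier, counted from the separated molecules, by 0.8 kcal/mol, which counts as about the same, and going from the gas phase to the SMD (solvation model based on density) continuum model of toluene at B3LYP-D3(BJ)/def2-SVP, in electronic energy, lowers the barrier, counted from the separated molecules, by 1.3 kcal/mol.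

Where does the step lead? The step shows a -47.5 kcal/mol reaction energy in electronic energy between the minima at the two ends of the path at ωB97M-V/def2-TZVP//B3LYP-D3(BJ)/def2-SVP in the gas phase. Its minima also give a -53.1 kcal/mol reaction energy in electronic energy between the minima at the two ends of the path at B3LYP-D3(BJ)/def2-SVP in the gas phase. Its two sides give a -51.5 kcal/mol reaction energy in electronic energy between the separate, relaxed molecules of the two sides at ωB97M-V/def2-TZVP//B3LYP-D3(BJ)/def2-SVP in the gas phase. The blind forecast of -46.0 kcal/mol for the reaction energy in electronic energy between the separate, relaxed molecules of the two sides at ωB97M-V/def2-TZVP//B3LYP-D3(BJ)/def2-SVP in the gas phase was 5.5 kcal/mol too high.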